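`CC(=O)N(C)[C:3](=[CH2:2])[N-:7][N+:8]#[C:6]c1ccccc1>>CC(=O)N(C)[C:3]1=[N:7][N:8]=[C:6](c2ccccc2)[CH2:2]1`

`c1ccc([C:6]#[N+:8][N-:7][C:3](c2cccnc2)=[CH2:2])cc1>>c1ccc([C:6]2=[N:8][N:7]=[C:3](c3cccnc3)[CH2:2]2)cc1`

Read from left to right, both reactions drawn here are of one class: each is a 1,5-electrocyclisation of an N-vinyl nitrile imine.

Both reactions share one reacting skeleton: a methylene carbon C2 is doubly bonded to C3, C3 is singly bonded to N7, N7 is singly bonded to N8, and N8 is triply bonded to C6, which carries a phenyl group. N7 bears a formal negative charge and N8 a formal positive charge. The new bond C6-C2 forms between the two ends of this chain, and no bond breaks. In the same step C3-C2 drops to a single bond, N7-C3 rises to a double bond, and the triple bond C6-N8 becomes a double bond. The formal charges are absent from the drawn products. The one group that differs sits on C3. In the acetyl(methyl)amino member, C3 carries an amide nitrogen bearing a methyl group and an acetyl group. In the 3-pyridyl member, C3 carries a pyridine ring, attached through a ring carbon that is separated from the ring nitrogen by one further carbon. C3 is bonded directly to C2, so the group stands on an atom next to the new bond. Each product is a neutral five-membered ring with two adjacent nitrogen atoms and one methylene carbon, and the phenyl group and the varied group stand on the two carbons flanking that methylene carbon.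

Gaps of 1.0 kcal/mol or less are left uncalled; both kinds of energy rest on the geometries computed at B3LYP-D3(BJ)/def2-SVP, and the harmonic frequencies are computed there too; the level B3LYP-D3(BJ)/def2-SVP and the gas phase hold for every barrier here; a barrier means, for both members, the height above the reactant at its lowest located minimum; zero-point-corrected means that the zero-point energy of the harmonic vibrations is added to the electronic energy. The acetyl(methyl)amino member comes to a barrier of 16.9 kcal/mol in electronic energy, the 3-pyridyl member to one of 16.0 kcal/mol; with 0.9 kcal/mol between the two, the barriers are too close to call. The acetyl(methyl)amino member's barrier stands at 16.6 kcal/mol and the 3-pyridyl member's at 15.4 kcal/mol in the zero-point-corrected energy, a gap of 1.2 kcal/mol with the 3-pyridyl member as the lower. The acetyl(methyl)amino member's barrier moves by -0.3 kcal/mol from electronic energy to the zero-point-corrected energy, the 3-pyridyl member's by -0.6 kcal/mol; taken as the 3-pyridyl member's barrier less the acetyl(methyl)amino member's, the gap is -0.9 kcal/mol in electronic energy and -1.2 kcal/mol in the zero-point-corrected energy, a move of 0.3 kcal/mol. Across 86 counted pairs of 59 reactions in this class, a single barrier moves by a median of 0.6 kcal/mol, the gap of a pair by a median of 0.1 kcal/mol, signs left aside; eight of ten gaps keep within 0.1 kcal/mol; among the 41 pairs with a called gap in electronic energy the order is the same in the zero-point-corrected energy for 36, the other way round for none and too close to call for 5; this pair is one of those counted. As for a further pair of this class, take the gap in electronic energy as the estimate of the gap in the zero-point-corrected energy, usually to within 0.1 kcal/mol; a single barrier is another matter: its median move, 0.6 kcal/mol, is at least twice the gap's, 0.1 kcal/mol; these numbers leave aside how near the harmonic treatment comes to the truth. With 0.3 kcal/mol, the move of this pair's gap lies beyond the 0.1 kcal/mol that eight of ten keep; the order of the two is too close to call in electronic energy and called in the zero-point-corrected energy, with the 3-pyridyl member the lower.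

How often such an estimate holds was counted on some computed cases of the class; for further cases it may hold less often.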